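`C[N:6]=[N+:1]=[N-:3].C[C:7]#[C:2]C1OCCO1`

Start with the drawing. The azide carries a methyl group on N6. N1 is the middle nitrogen, with the formal plus charge. N3 is the terminal nitrogen, with the formal minus charge and no substituent. The alkyne has two different ends. C7 carries a methyl group. C2 carries a ring, joined through the ring carbon that stands between two oxygens. That group is a five-membered ring with two oxygens, and none of its bonds changes as drawn.

Here is the step as drawn: `C[N:6]=[N+:1]=[N-:3].C[C:7]#[C:2]C1OCCO1>>C[n:6]1[n:1][n:3][c:7](C)[c:2]1C1OCCO1`. I read the labels across the arrow. N6 ends up joined to C2, and N3 ends up joined to C7. So two bonds form, N6-C2 and N3-C7. No bond breaks as drawn. N1 stays between N6 and N3, and C2 stays joined to C7. The five atoms N6, N1, N3, C7 and C2 make the new ring. In that ring, N6 with its methyl group stands next to C2 with its oxygen ring, and C7 with its methyl group stands next to N3. On the left, C2-C7 is drawn as a triple bond, and N6-N1 and N1-N3 as double bonds. That settles the drawing.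

As drawn, from left to right, this step is a 1,3-dipolar cycloaddition of an azide to an alkyne.

Now I need numbers, and I fix the terms for them. Here the level is B3LYP-D3(BJ)/def2-SVP in the gas phase, energies are told in electronic energy and a barrier is measured from the complex of the two partners, save where something else is named. The charges are IAO charges and the bond orders are of Wiberg's kind, in the IAO basis. The path runs in one stage.

I follow the path now. I take N6-C2 and N3-C7 as my two gauges. At 24% of the stretch of the path in which the bonds change, the electronic energy at B3LYP-D3(BJ)/def2-SVP in the gas phase is 19.1 kcal/mol above the complex of the two partners, with N6-C2 at 2.26 Å (bond order 0.20), N3-C7 at 2.26 Å (0.22).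

Where does the transition state lie? The transition state lies at 30% of the stretch of the path in which the bonds change. How far have the bond changes come there? Judged by how far the bond changes have come at the transition state, 21% on average (under 40% early, over 60% late), the transition state is early; the per cent of the stretch says where it lies on the way, which is another measure. How high is it? The climb comes out as a barrier of 19.6 kcal/mol above the complex of the two partners, in electronic energy at B3LYP-D3(BJ)/def2-SVP in the gas phase. Beside it stands a barrier of 23.1 kcal/mol above the complex of the two partners, in electronic energy at ωB97M-V/def2-TZVP//B3LYP-D3(BJ)/def2-SVP in the gas phase.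

I commit to those values and go on. The same two gauges, N6-C2 and N3-C7, get my attention again. At 97% of the stretch of the path in which the bonds change, the electronic energy at B3LYP-D3(BJ)/def2-SVP in the gas phase is 47.6 kcal/mol below the complex of the two partners, with N6-C2 at 1.48 Å (bond order 1.14), N3-C7 at 1.40 Å (1.26). At 97% of that stretch the path is not yet at its end: the energy there lies 21.8 kcal/mol above the minimum at the product end of the path. The step carries a -69.4 kcal/mol reaction energy between the minima at the two ends of the path, in electronic energy at B3LYP-D3(BJ)/def2-SVP in the gas phase.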